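Start with the reactant, `C[C:1]1=[CH:7][C@H:5]2[C:8](=O)[O:10][C@@H:4]1[C:11](C=O)=[C:3]2C`, and read it with me. C8 is a carbonyl carbon joined to the ring oxygen O10, and these two atoms make up a lactone bridge. That bridge spans two ring carbons, C5 and C4, and each of them carries one hydrogen. What sits next to them? Beside C4 you find C11, which bears the formyl group, and C1, which bears a methyl group. Beside C5 you find C3, which bears the second methyl group, and C7, which carries a hydrogen. The carbons C1, C7, C5, C3, C11 and C4 form a six-membered ring, with one double bond between C1 and C7 and another between C3 and C11.

Now the step as drawn: `C[C:1]1=[CH:7][C@H:5]2[C:8](=O)[O:10][C@@H:4]1[C:11](C=O)=[C:3]2C>>C[c:1]1[cH:7][cH:5][c:3](C)[c:11](C=O)[cH:4]1.O=[C:8]=[O:10]`.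

As drawn, from left to right, this step is a retro-Diels-Alder loss of carbon dioxide from the bicyclic adduct of a 2-pyrone and an alkyne.

You can see that two bonds break, C5-C8 and C4-O10, and that the six carbons end up in a benzene ring that keeps the formyl group and both methyl groups.

What do the structures alone suggest? The forecaster reasoned that C4-O10 would let go ahead of C5-C8. It thought the carbon-oxygen bond would be the weaker of the two. It expected oxygen to carry the developing negative charge, and it expected C4 to pass its partial positive character into the diene. The forecaster concluded that the step would be strongly exothermic, and that the transition state should therefore lie early. It pictured one continuous stage through a single transition state, with no intermediate. The forecaster reasoned that two sigma bonds would have to break in one event, and that the barrier would lie below that of an all-carbon bicycle.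

Now let us follow the path. Unless something else is named, an energy here is an electronic energy at B3LYP-D3(BJ)/def2-SVP in the gas phase, and a barrier is counted from the minimum at the reactant end of the path. For the bonds, the bond orders are of Wiberg's kind, in the IAO basis. Put your eye on C5-C8 and C4-O10. 3% into the stretch of the path in which the bonds change, the electronic energy at B3LYP-D3(BJ)/def2-SVP in the gas phase stands at 4.7 kcal/mol above the minimum at the reactant end of the path; C5-C8 is 1.57 Å long (bond order 0.87), C4-O10 is 1.58 Å long (0.82).

Where does the transition state lie? The transition state lies at 36% of the stretch of the path in which the bonds change. The blind forecast that the transition state would be early does not hold: the two breaking bonds have made 40% of their change in bond order at the transition state, on average: by that measure (under 40% early, over 60% late) it is central; where it lies on the way, in per cent of the stretch, is another measure.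

And do C4-O10 and C5-C8 change together or one after the other? C4-O10 is half changed at 36% of the stretch of the path in which the bonds change, and C5-C8 is half changed at 50% of that stretch. The blind forecast that C4-O10 would change before C5-C8 along the path has the numbers leaning its way: they put C4-O10 ahead, though not by enough on every measure for a firm call.

How high is the pass? The calculation gives a 19.6 kcal/mol barrier in electronic energy above the minimum at the reactant end of the path at ωB97M-V/def2-TZVP//B3LYP-D3(BJ)/def2-SVP in the gas phase. Next to it stands a 15.2 kcal/mol barrier in electronic energy above the minimum at the reactant end of the path at B3LYP-D3(BJ)/def2-SVP in the gas phase. The blind forecast of 26.0 kcal/mol for the barrier in electronic energy above the minimum at the reactant end of the path at B3LYP-D3(BJ)/def2-SVP in the gas phase was 10.8 kcal/mol too high.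

What of the shape of the path? The blind forecast that the path would run in one stage holds: the path has a single stage.

Return now to C5-C8 and C4-O10 on the other side of the pass. 96% into the stretch of the path in which the bonds change, the electronic energy at B3LYP-D3(BJ)/def2-SVP in the gas phase stands at 20.7 kcal/mol below the minimum at the reactant end of the path; C5-C8 is 2.36 Å long (bond order 0.08), C4-O10 is 2.37 Å long (0.02). At 96% of that stretch the path is not yet at its end: the energy there lies 27.9 kcal/mol above the minimum at the product end of the path. For the whole step, the calculation finds a -48.6 kcal/mol reaction energy in electronic energy between the minima at the two ends of the path at B3LYP-D3(BJ)/def2-SVP in the gas phase.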